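Which groups sit on the reacting atoms? The step as drawn is `[N-:1]=[N+:2]=[O:9].CO[C:8](C)=[CH2:6]>>CO[C@@:8]1(C)[O:9][N:2]=[N:1][CH2:6]1`. In the alkene `[CH2:6]=[C:8](C)OC`, C8 bears a methoxy group and a methyl group, and C6, its partner in the double bond, is a methylene end.

As drawn, from left to right, this step is a 1,3-dipolar cycloaddition of nitrous oxide to an alkene.

What is the other partner? Nitrous oxide, `[N-:1]=[N+:2]=[O:9]`, is a chain of three atoms: N1 at one end with the negative formal charge, N2 in the centre with the positive one, O9 at the other end.

Which bonds change? O9-C8 forms at the carbon with the methoxy group, and N1-C6 forms at the methylene end. C8-C6 drops to a single bond, and O9-N2 drops to a single bond.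

What results? The product `CO[C@:8]1(C)[CH2:6][N:1]=[N:2][O:9]1` is a five-membered ring without formal charges, and C8 in it carries two oxygen atoms, O9 and that of the methoxy group.

One level serves throughout, B3LYP-D3(BJ)/def2-SVP, and the energies are electronic; the zero of every barrier is the separated molecules; no structure was relaxed in a solvent model: each such model acts on the gas-phase geometries as they are.

The barrier of this step is 21.2 kcal/mol in a conductor-like polarizable continuum model of acetonitrile, 19.5 kcal/mol in the SMD (solvation model based on density) continuum model of acetonitrile: a change of -1.7 kcal/mol.

Among the steps counted for the class, 284 in all, the shifts centre on a median of -1.5 kcal/mol, with eight of ten inside -1.9 kcal/mol to -1.2 kcal/mol; this step, itself counted, lies within that span.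

If a further step of this class is in question, the estimate of the barrier in the SMD model of acetonitrile is the value in the conductor-like model of acetonitrile less 1.5 kcal/mol, in most cases within 0.4 kcal/mol, the farthest that the span runs from its median; the margin is as wide as the shift scatters in the class and says nothing of a model's accuracy.

Taking this step as the case, 21.2 kcal/mol less 1.5 kcal/mol is 19.7 kcal/mol; computed in the SMD model of acetonitrile, the barrier is 19.5 kcal/mol, so that 0.2 kcal/mol lies between the two, inside the margin; with nothing taken off the gap would be 1.7 kcal/mol.

How often such an estimate holds was counted on some computed cases of the class; for further cases it may hold less often.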